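Student: When I quote the barrier for carbon monoxide leaving `CCC[C:6]1=[CH:1][C@H:9]2CC[C@@H:4]1[C:8]2=[O:3]`, which number is "the barrier"?

Tutor: Let us start from the drawing. A propyl group sits on C6, and C6 carries a double bond to C1. C4 and C9 are the two bridgeheads: C4 is bonded to C6, and C9 is bonded to C1. Two methylene groups link C4 and C9 on one side. The carbonyl carbon C8, double-bonded to O3, bridges the same two atoms. In this step C9-C8 breaks and C4-C8 breaks, so C8 and O3 leave as carbon monoxide, `[C-]#[O+]`. C9-C1 rises to a double bond, C6-C4 rises to a double bond, C8-O3 rises to a triple bond, and C1-C6 drops to a single bond. What remains is `CCCC1=CCCC=C1`, a ring of six carbons that keeps the propyl group.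

How high is the saddle point between these two sides? And what becomes of that height when the kind of energy changes? One saddle point can carry several correct numbers, so each number needs its kind of energy beside it. We begin with the convention: energies are given in electronic energy at ωB97M-V/def2-TZVP//B3LYP-D3(BJ)/def2-SVP in the gas phase, unless something else is named, and a barrier is counted from the reactant at its lowest located minimum. The calculation finds a barrier in electronic energy above the reactant at its lowest located minimum at ωB97M-V/def2-TZVP//B3LYP-D3(BJ)/def2-SVP in the gas phase that comes to 38.7 kcal/mol for this step.

Zero-point vibration is the next term, and with it the step has a barrier in electronic energy with zero-point energy above the reactant at its lowest located minimum at ωB97M-V/def2-TZVP//B3LYP-D3(BJ)/def2-SVP in the gas phase that comes to 36.2 kcal/mol. Now the enthalpy: going from electronic energy to enthalpy at B3LYP-D3(BJ)/def2-SVP in the gas phase lowers the barrier, counted from the reactant at its lowest located minimum, by 2.0 kcal/mol. The step then stands at a barrier in enthalpy above the reactant at its lowest located minimum at ωB97M-V/def2-TZVP//B3LYP-D3(BJ)/def2-SVP in the gas phase that comes to 36.6 kcal/mol.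

The free energy of activation is the difference in Gibbs free energy between the transition state and the reactant, the quantity that enters the rate constant in transition-state theory. With every vibration treated as harmonic, the step has a barrier in free energy (harmonic, 1 atm) above the reactant at its lowest located minimum at ωB97M-V/def2-TZVP//B3LYP-D3(BJ)/def2-SVP in the gas phase that comes to 35.2 kcal/mol. A separate treatment of the low modes gives a barrier in free energy (low modes after Grimme, 1 atm) above the reactant at its lowest located minimum at ωB97M-V/def2-TZVP//B3LYP-D3(BJ)/def2-SVP in the gas phase that comes to 35.5 kcal/mol.

One choice is left, the standard state. Moved to the other standard state, the harmonic treatment gives a barrier in free energy (harmonic, 1 M) above the reactant at its lowest located minimum at ωB97M-V/def2-TZVP//B3LYP-D3(BJ)/def2-SVP in the gas phase that comes to 35.2 kcal/mol. With the low modes treated separately, the same change of standard state gives a barrier in free energy (low modes after Grimme, 1 M) above the reactant at its lowest located minimum at ωB97M-V/def2-TZVP//B3LYP-D3(BJ)/def2-SVP in the gas phase that comes to 35.5 kcal/mol.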